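`COC(=O)C[C:1]#[N+:3][S-:5].FC(F)(F)[C:9]#[CH:6]>>COC(=O)C[c:1]1[n:3][s:5][cH:6][c:9]1C(F)(F)F`

`COC(=O)C[C:1]#[N+:3][S-:5].c1csc([C:9]#[CH:6])c1>>COC(=O)C[c:1]1[n:3][s:5][cH:6][c:9]1-c1cccs1`

One class holds both reactions shown: taken from left to right as drawn, either one is a 1,3-dipolar cycloaddition of a nitrile sulfide to an alkyne.

The single change between the two structures is the group on C9: a trifluoromethyl group in the trifluoromethyl member, a 2-thienyl group in the 2-thienyl member. In each member the left-hand side holds two molecules. One is the same nitrile sulfide in both members, a chain of C1, N3 and S5 with a triple bond C1-N3, a formal positive charge on N3, a formal negative charge on S5, and a methylene group on C1 that carries a methyl ester. The other is a terminal alkyne with a triple bond C9-C6, where C6 bears a hydrogen atom and C9 bears the varied group. The right-hand side of each member holds one molecule, with a five-membered ring of C1, N3, S5, C6 and C9. Two bonds form in both members, C1-C9 and S5-C6, and these close the ring. No bond breaks as drawn, while the triple bonds C1-N3 and C9-C6 are gone: each of these atom pairs is joined by a ring bond on the right-hand side, and the formal charges on N3 and S5 are gone too. The varied group stands on C9 on both sides, directly on an atom whose bonds change; on the right-hand side C9 is the ring carbon between C1 and C6.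

For both members the reaction energy is taken between the separate, relaxed molecules of the two sides, right-hand side less left-hand side; the structures of reactants and products were optimised once, at B3LYP-D3(BJ)/def2-SVP, and their harmonic frequencies come from that level too; only the kind of energy changes; level and medium stay B3LYP-D3(BJ)/def2-SVP and the gas phase; lower means further towards the negative; at 1.0 kcal/mol or less apart, two reaction energies are too close to call; zero-point correction means adding, for each molecule, the energy that its harmonic vibrations keep at absolute zero. In electronic energy the trifluoromethyl member shows a reaction energy of -90.5 kcal/mol, the 2-thienyl member one of -83.0 kcal/mol; the trifluoromethyl member's reaction energy is the lower of the two, by 7.5 kcal/mol. Taken in the zero-point-corrected energy, the reaction energy is -86.2 kcal/mol in the trifluoromethyl member's case and -78.8 kcal/mol in the 2-thienyl member's: the trifluoromethyl member is lower in reaction energy by 7.4 kcal/mol. On paper, the 2-thienyl member's reaction forwards and the trifluoromethyl member's backwards add up to an exchange, whose energy is the 2-thienyl member's reaction energy less the trifluoromethyl member's. The step from electronic energy to the zero-point-corrected energy changes the reaction energy of the trifluoromethyl member by +4.3 kcal/mol and that of the 2-thienyl member by +4.2 kcal/mol; that takes the difference from +7.5 kcal/mol to +7.4 kcal/mol: a change of 0.1 kcal/mol. For 363 pairs from 281 reactions of the class, signs aside, the median is 4.0 kcal/mol for a reaction energy's shift and 0.1 kcal/mol for a difference's change, and 0.3 kcal/mol bounds the change in eight pairs out of ten; ranking is possible in electronic energy for 186 pairs: in the zero-point-corrected energy the ranking comes out the same in 178, opposite in none, too close to call in 8; this pair was itself counted. On a further pair from this class, no correction is applied: the difference in electronic energy is taken over in the zero-point-corrected energy, and eight times out of ten that misses by 0.3 kcal/mol or less; in 178 of the 186 ranked pairs the lower member stays the same; for a single reaction energy the median shift is 4.0 kcal/mol, two times the difference's 0.1 kcal/mol or more; agreement between the two settings is counted; the accuracy of the harmonic treatment is a separate matter. This pair: a change of 0.1 kcal/mol in the difference, within the 0.3 kcal/mol that covers eight pairs in ten; in electronic energy as in the zero-point-corrected energy, the lower reaction energy belongs to the trifluoromethyl member.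

How often such an estimate holds was counted on some computed cases of the class; for further cases it may hold less often.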